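How does the reaction `CC(=O)[C:9]#[N+:1][N-:5]C.C[C:4](C)=[N:7]CC#N>>CC(=O)[C:9]1=[N:1][N:5](C)[C:4](C)(C)[N:7]1CC#N` run from the reactant end of its path to the product end?

Start with the groups on the reacting atoms. One partner is `CC(=O)[C:9]#[N+:1][N-:5]C`: C9 carries an acetyl group and a triple bond to N1, N1 bears the formal positive charge, and N5, with the formal negative charge, carries a methyl group. The other partner is `C[C:4](C)=[N:7]CC#N`: C4 carries two methyl groups and a double bond to N7, and N7 carries a methylene group that bears the cyano group. The three atoms C9, N1 and N5 form a chain, and the two atoms N7 and C4 share a double bond. Two bonds form: C9-N7 joins the carbon with the acetyl group to the imine nitrogen, and N5-C4 joins the nitrogen with the methyl group to the carbon with the two methyl groups. N7-C4 drops to a single bond. C9-N1 is drawn triple on the left and double on the right. The product `CC(=O)[C:9]1=[N:1][N:5](C)[C:4](C)(C)[N:7]1CC#N` holds a five-membered ring. The acetyl group stays on C9, and the methylene group with its cyano group stays on N7.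

The step drawn here, read from left to right, is a 1,3-dipolar cycloaddition of a nitrile imine to an imine.

The conventions for the numbers come next. Here the level is B3LYP-D3(BJ)/def2-SVP in the gas phase, energies are told in electronic energy and a barrier is measured from the complex of the two partners, save where something else is named. Bond orders are Wiberg bond orders in the IAO basis and charges are IAO charges.

Where does the transition state lie? The transition state comes at 20% of the stretch of the path in which the bonds change. The bonds to look at there are C9-N7 and N5-C4. Once 20% of the stretch of the path in which the bonds change lies behind, the electronic energy at B3LYP-D3(BJ)/def2-SVP in the gas phase has come to 10.4 kcal/mol above the complex of the two partners; C9-N7 measures 2.09 Å (bond order 0.29), N5-C4 measures 2.68 Å (0.09).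

How high is the barrier? The calculation gives a barrier that comes to 10.4 kcal/mol above the complex of the two partners, in electronic energy at B3LYP-D3(BJ)/def2-SVP in the gas phase. Beside it stands a barrier that comes to 12.1 kcal/mol above the complex of the two partners, in electronic energy at ωB97M-V/def2-TZVP//B3LYP-D3(BJ)/def2-SVP in the gas phase.

Is this transition state early or late? Early or late is judged here by the bond orders: on average the two forming bonds have come 19% of their way at the transition state (early under 40%, late over 60%), which makes it early; the place on the way, in per cent of the stretch, is a second measure.

Which of the two new bonds has come further at that point? At the transition state, N5-C4 is less advanced than C9-N7.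

Do C9-N7 and N5-C4 change together or one after the other? Along the path N5-C4 lags behind C9-N7. C9-N7 has made half of its change by 30% of the stretch of the path in which the bonds change; N5-C4 has made half of its change by 73% of that stretch. The path runs in two stages through a single transition state, with no minimum between them.

The bond to look at next is N5-C4, with C9-N7 beside it. Once 74% of the stretch of the path in which the bonds change lies behind, the electronic energy at B3LYP-D3(BJ)/def2-SVP in the gas phase has come to 14.9 kcal/mol below the complex of the two partners; C9-N7 measures 1.45 Å (bond order 0.96), N5-C4 measures 2.06 Å (0.48).

The point at 74% of that stretch is not the path's end: its energy stands 24.2 kcal/mol above the minimum at the product end of the path. The step has a -39.1 kcal/mol reaction energy between the minima at the two ends of the path, in electronic energy at B3LYP-D3(BJ)/def2-SVP in the gas phase.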